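On the azide `C=CC[N:3]=[N+:2]=[N-:5]`, N3 carries an allyl group through its methylene carbon, N2 in the middle of the chain bears the formal positive charge, and N5 at the open end bears the formal negative charge and has no substituent. On the alkyne `C1COC([C:1]#[CH:9])O1`, C1 carries a dioxolane ring through that ring's acetal carbon, which holds two oxygens, and C9 at the end of the triple bond carries a hydrogen. The product as drawn is `C=CC[n:3]1[n:2][n:5][c:1](C2OCCO2)[cH:9]1`. As drawn, from left to right, this step is a 1,3-dipolar cycloaddition of an azide to an alkyne. Two bonds form: N3-C9 and N5-C1. They close a triazole, a ring of five atoms, with no formal charges left on it. In this ring N3 bears the allyl group and is bonded to N2 and C9, C9 bears its hydrogen, and C1 bears the dioxolane ring and is bonded to N5. The old triple bond C9-C1 is now a ring bond. Barriers from the complex of the two partners, in electronic energy, in the gas phase, on geometries optimised at B3LYP-D3(BJ)/def2-SVP. This step's barrier reads 18.5 kcal/mol at B3LYP-D3(BJ)/def2-SVP and 20.1 kcal/mol at B3LYP-D3(BJ)/def2-TZVP, a move by +1.6 kcal/mol. Computed alike, 93 steps of its class show a median move of +1.9 kcal/mol; eight of ten moves range from +1.3 kcal/mol to +2.4 kcal/mol: this step lies inside that span. On a next step computed alike the B3LYP-D3(BJ)/def2-SVP barrier and the class's median together estimate the barrier that B3LYP-D3(BJ)/def2-TZVP would give, allowance 0.6 kcal/mol: no fewer than eight of ten counted steps lay within the allowance. Left as it stands, this step's 18.5 kcal/mol at B3LYP-D3(BJ)/def2-SVP lies 1.6 kcal/mol from its barrier at B3LYP-D3(BJ)/def2-TZVP; the sum with the median is 20.4 kcal/mol, 0.3 kcal/mol the distance left: within the allowance. The 93 steps counted do not include this step.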